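Which bonds have to be made and which have to be broken in `COC(=O)[CH:8]=[N+:5]=[N-:4].C[C:1](C1CC1)=[S:9]>>COC(=O)[C@@H:8]1[N:5]=[N:4][C@@:1](C)(C2CC2)[S:9]1`?

The step drawn here, read from left to right, is a 1,3-dipolar cycloaddition of a diazo compound to a thiocarbonyl group.

What does each molecule bring to the reacting atoms? The diazo compound `COC(=O)[CH:8]=[N+:5]=[N-:4]` has C8 bearing one hydrogen and a methyl ester group. C8 is joined to N5, the central nitrogen with the formal plus charge, and N5 is joined to N4, the terminal nitrogen with the formal minus charge. The thiocarbonyl compound `C[C:1](C1CC1)=[S:9]` has C1 bearing a methyl group and a cyclopropyl ring, and C1 is doubly bonded to S9.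

Which bonds change between these atoms? C8-S9 forms and N4-C1 forms. C8-N5 drops to a single bond, and S9-C1 drops to a single bond. Two bonds form, and no atom loses its link to a neighbour.

What is new in the product `COC(=O)[C@@H:8]1[N:5]=[N:4][C@@:1](C)(C2CC2)[S:9]1`? A five-membered ring now runs through C8, N5, N4, C1 and S9, and the formal charges are gone. C8 bears S9 beside its hydrogen and ester group, C1 bears N4 beside its methyl group and cyclopropyl ring, and both carbons are drawn as stereocentres.

Barriers from the separated molecules, in electronic energy, in the gas phase, on geometries optimised at B3LYP-D3(BJ)/def2-SVP. -1.7 kcal/mol: by so much this step's barrier moves from M06-2X/def2-TZVP, 13.8 kcal/mol, to ωB97M-V/def2-TZVP, 12.1 kcal/mol. Of its class 41 steps are computed alike: for them that move has a median of -1.2 kcal/mol, and eight of ten lie between -1.7 kcal/mol and -0.5 kcal/mol: this step lies at the lower edge of that span. A next step of this class computed alike: its barrier at M06-2X/def2-TZVP plus the class's median, give or take 0.7 kcal/mol, is what to expect at ωB97M-V/def2-TZVP: it held in eight of ten or more of these steps. With nothing added this step's barrier at M06-2X/def2-TZVP lies 1.7 kcal/mol from the one at ωB97M-V/def2-TZVP; the class's median brings it to 12.6 kcal/mol, which is 0.5 kcal/mol off: within the allowance. This step belongs to the 41 steps counted.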